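`CN(C)[C:3]([O:6][C@@H:2](C(=O)C(F)(F)F)[CH:7]=[CH2:5])=[CH2:4]`

A: The bonds to be made and broken are C4-C5 and O6-C2, in `CN(C)[C:3]([O:6][C@@H:2](C(=O)C(F)(F)F)[CH:7]=[CH2:5])=[CH2:4]>>CN(C)[C:3](=[O:6])[CH2:4][CH2:5]/[CH:7]=[CH:2]\C(=O)C(F)(F)F`. C4-C5 forms and O6-C2 breaks. As drawn, from left to right, this step is a Claisen-type [3,3]-sigmatropic rearrangement of an allyl vinyl or allyl aryl ether, sulfide or amine.

B: Walk me along the atoms between those labels.

A: C4 is the methylene end of the double bond on C3. C3 carries the dimethylamino group and O6. O6 is joined to C2, and C2 bears C7 and a carbonyl group with the trifluoromethyl group on it. C7 is double-bonded to the methylene end C5. So C4 and C5 are the two ends of a chain of six atoms, and O6-C2 is its middle bond.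

B: And the other bonds in that chain?

A: C3-O6 rises to a double bond and C4-C3 drops to a single bond. C2-C7 rises to a double bond and C7-C5 drops to a single bond.

B: Where do the structures come from?

A: The saddle point and the minima on both sides were optimised at B3LYP-D3(BJ)/def2-SVP, in gas phase. At the saddle point the reacting atoms form a ring of six atoms, in a chair. Every other level is a single point on those structures.

B: Then two questions are open. How high is the barrier at each level? And how far does each value lie from the one at the level of the optimisation?

A: Unless something else is named, barriers are counted from the reactant at its lowest located minimum and given in electronic energy, in the gas phase, at B3LYP-D3(BJ)/def2-SVP. The calculation gives a barrier of 17.5 kcal/mol at B3LYP-D3(BJ)/def2-SVP in the gas phase, in electronic energy, above the reactant at its lowest located minimum.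

B: And B3LYP/def2-SVP?

A: That single point yields a barrier of 17.5 kcal/mol at B3LYP/def2-SVP//B3LYP-D3(BJ)/def2-SVP in the gas phase, in electronic energy, above the reactant at its lowest located minimum.

B: What about B3LYP-D3(BJ)/def2-TZVP?

A: There the step has a barrier of 15.9 kcal/mol at B3LYP-D3(BJ)/def2-TZVP//B3LYP-D3(BJ)/def2-SVP in the gas phase, in electronic energy, above the reactant at its lowest located minimum.

B: Then M06-2X/def2-TZVP and ωB97X-D/def2-TZVP, one at a time.

A: The first of these yields a barrier of 23.9 kcal/mol at M06-2X/def2-TZVP//B3LYP-D3(BJ)/def2-SVP in the gas phase, in electronic energy, above the reactant at its lowest located minimum. The second comes out with a barrier of 21.6 kcal/mol at ωB97X-D/def2-TZVP//B3LYP-D3(BJ)/def2-SVP in the gas phase, in electronic energy, above the reactant at its lowest located minimum.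

B: Now the reaction energies, in the same order of levels.

A: The optimised minima yield a reaction energy of -40.4 kcal/mol at B3LYP-D3(BJ)/def2-SVP in the gas phase, in electronic energy, between the reactant and the product, each at its lowest located minimum. Next comes a reaction energy of -45.1 kcal/mol at B3LYP/def2-SVP//B3LYP-D3(BJ)/def2-SVP in the gas phase, in electronic energy, between the reactant and the product, each at its lowest located minimum. The single points continue with a reaction energy of -42.5 kcal/mol at B3LYP-D3(BJ)/def2-TZVP//B3LYP-D3(BJ)/def2-SVP in the gas phase, in electronic energy, between the reactant and the product, each at its lowest located minimum. Then comes a reaction energy of -39.3 kcal/mol at M06-2X/def2-TZVP//B3LYP-D3(BJ)/def2-SVP in the gas phase, in electronic energy, between the reactant and the product, each at its lowest located minimum. Last stands a reaction energy of -44.6 kcal/mol at ωB97X-D/def2-TZVP//B3LYP-D3(BJ)/def2-SVP in the gas phase, in electronic energy, between the reactant and the product, each at its lowest located minimum.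

B: Back to the barriers, then. What are the shifts against the level of the optimisation, starting with the two nearest names?

A: From B3LYP-D3(BJ)/def2-SVP to B3LYP/def2-SVP//B3LYP-D3(BJ)/def2-SVP the barrier, counted from the reactant at its lowest located minimum, moves by 0.0 kcal/mol: the two values count as about the same; both barriers are in electronic energy in the gas phase. Next, from B3LYP-D3(BJ)/def2-SVP to B3LYP-D3(BJ)/def2-TZVP//B3LYP-D3(BJ)/def2-SVP the barrier, counted from the reactant at its lowest located minimum, falls by 1.6 kcal/mol; both barriers are in electronic energy in the gas phase.

B: And the remaining two levels?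

A: From B3LYP-D3(BJ)/def2-SVP to M06-2X/def2-TZVP//B3LYP-D3(BJ)/def2-SVP the barrier, counted from the reactant at its lowest located minimum, rises by 6.4 kcal/mol; both barriers are in electronic energy in the gas phase. Lastly, from B3LYP-D3(BJ)/def2-SVP to ωB97X-D/def2-TZVP//B3LYP-D3(BJ)/def2-SVP the barrier, counted from the reactant at its lowest located minimum, rises by 4.1 kcal/mol; both barriers are in electronic energy in the gas phase.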